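The groups on and next to the reacting atoms stand in the drawing of the step: `N#C[C:1]1=[C:6](C#N)[C@H:3]2[CH2:11][CH2:4][C@@H:2]1[CH:7]=[C:10]2Br>>N#C[c:1]1[c:6](C#N)[cH:3][c:10](Br)[cH:7][cH:2]1.[CH2:11]=[CH2:4]`.

As drawn, from left to right, this step is a retro-Diels-Alder loss of an alkene from a bicyclooctadiene to an arene.

What sits at the reacting atoms? The reactant is a bicyclic molecule with C2 and C3 as its two bridgeheads, each carrying one hydrogen, and C4 and C11 are methylene carbons. One of the three two-carbon bridges is the saturated C4-C11 link. The second bridge is the C1-C6 double bond, with a cyano group on each of its carbons. The third is the C7-C10 double bond, with a bromine atom on C10 and a hydrogen on C7.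

What stands next to the bridgeheads? The cyano group on C6 and the bromine on C10 sit next to C3, and the cyano group on C1 sits next to C2.

Which bonds are gone on the product side? C3-C11 breaks and C2-C4 breaks, one bond at each bridgehead.

What becomes of the saturated bridge? C4-C11 rises to a double bond, and these two carbons are the ethene of the product side.

What becomes of the remaining six carbons? C1, C6, C3, C10, C7 and C2 are the benzene ring of the other product, a bromodicyanobenzene. C3-C6, C3-C10, C1-C2 and C2-C7 each gain double-bond character, and C1-C6 and C7-C10, drawn double in the reactant, are ring bonds of the arene.

Everything here is at B3LYP-D3(BJ)/def2-SVP in the gas phase, the geometries and harmonic frequencies too; the class is one in which one molecule becomes two; both reaction energies are differences between the separate, relaxed molecules of the two sides, product side less reactant side. The correction of this step is -5.0 kcal/mol: its reaction energy is 4.9 kcal/mol in electronic energy and -0.1 kcal/mol with zero-point energy. The correction is a change in zero-point energy, the energy that every vibration keeps even at absolute zero: two molecules made from one have fewer vibrations together than the one had. Over all 8,144 computed steps in which one molecule becomes two, whatever their class, none larger than 24 non-hydrogen atoms, around a median of -3.8 kcal/mol, four in five of the corrections lie from -5.0 kcal/mol to -2.4 kcal/mol; for a step whose class is not counted, that gives: electronic reaction energy less 3.8 kcal/mol, margin 1.4 kcal/mol. In this one class 149 steps are counted: median correction -4.4 kcal/mol, four fifths of them between -4.9 kcal/mol and -3.6 kcal/mol; this step's own correction lies under that range. On a further step of the class the estimate of the reaction energy with zero-point energy is its electronic reaction energy less 4.4 kcal/mol, give or take 0.8 kcal/mol, that range's farthest reach from its median; a margin here is on the correction alone, not on the reaction energy's own accuracy. For this step the count of molecules alone leads to 1.1 kcal/mol, the calculation to -0.1 kcal/mol: a gap of 1.2 kcal/mol, inside the count's margin of 1.4 kcal/mol. Worked with the class's median, 4.9 kcal/mol less 4.4 kcal/mol comes to 0.5 kcal/mol, 0.6 kcal/mol from the computed -0.1 kcal/mol, inside the class's margin of 0.8 kcal/mol; here the class's rule comes nearer; a step beyond the end of the class's range that lies nearer the median can still lie inside the class's margin, which is that range's longer side.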